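In `O=C(OCC)[C:1](=[CH2:5])C[C@](O)(C(OCC)=O)C.C[C:9](C)C>>C(=O)([C:1](C[C@@](C(=O)OCC)(O)C)[CH2:5][C:9](C)(C)C)OCC`, C5 is a methylene carbon with two hydrogens, joined by its double bond to C1. C1 carries an ester group and a methylene link to a carbon that bears a methyl group, a hydroxyl group and a second ester group. Neither the hydroxyl group nor the second ester group stands on a reacting atom. C9, the radical centre of the tert-butyl radical, carries three methyl groups. The drawing shows an attack of a carbon radical at the methylene carbon of an alkene that bears a carbonyl group. One bond forms, C5-C9, and no bond breaks. C5-C1 becomes single. In the product, C5 stands between C1 and C9, and C1 has three neighbours, among them the carbon of its ester group.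

How long is C5-C9 in the transition structure, and how far does C5-C1 differ there from the double bond of the substrate? The computed structure has a C5-C9 separation of 2.33 Å in the transition structure and C5-C1 at 1.35 Å at the saddle point. The reactant shows C5-C1 of length 1.33 Å at the reactant end, and the product shows C5-C1 of length 1.49 Å at the product end of the path. The new bond appears as C5-C9 at 1.55 Å at the end of the path.

How high does the barrier lie, and where does the step finish? For the energies, the scale is gas-phase electronic energy, from the two partners' complex. A neural network potential named OrbMol v2 yielded the coordinates and energies. The computation returns a barrier that comes to 1.7 kcal/mol. The step as drawn has a reaction energy that comes to -27.7 kcal/mol from start to end of the path. The start is one located arrangement of the partners, in one conformer, which need not be the lowest. The potential was built to copy ωB97M-V in def2-TZVPD.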